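What barrier and what reaction energy does the step `C/[N:2]=[N+:6](\C)[N-:9]C1CC1.FC(F)[C:7]#[CH:3]>>C[N:2]1[N:6](C)[N:9](C2CC2)[C:7](C(F)F)=[CH:3]1` have at each of six levels of theory, and how far does each level stand from the level of the geometry?

The ring of atoms in which the bonds change is the ring of five at the saddle point: N2, N6, N9, C7 and C3. On the left, N2 carries a methyl group and is double-bonded to N6, which carries a second methyl group and is joined to N9, the nitrogen with the cyclopropyl group. C3 bears a hydrogen, C7 bears the difluoromethyl group, and the two are triple-bonded. N2-C3 forms and N9-C7 forms. N2-N6 drops to a single bond. C3-C7 drops to a double bond. The step drawn here, read from left to right, is a 1,3-dipolar cycloaddition of an azimine to an alkyne.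

The saddle point and the minima on both sides were optimised at B3LYP-D3(BJ)/def2-SVP in the gas phase, and every other level is a single point on those geometries. How high is the barrier at each level? What reaction energy does each level give? How far does each single point stand from the barrier at the level of the geometry?

For the energies, unless something else is named, an energy here is an electronic energy at B3LYP-D3(BJ)/def2-SVP in the gas phase, and a barrier is counted from the separated molecules. The barrier in electronic energy above the separated molecules in the gas phase, always with the saddle point and the minima on both sides as optimised at B3LYP-D3(BJ)/def2-SVP, comes to 6.8 kcal/mol at B3LYP-D3(BJ)/def2-SVP, 6.2 kcal/mol at B3LYP-D3(BJ)/6-31G(d), 11.2 kcal/mol at B3LYP-D3(BJ)/def2-TZVP, 11.5 kcal/mol at M06-2X/def2-TZVP, 5.4 kcal/mol at PBE0-D3(BJ)/def2-SVP and 11.3 kcal/mol at ωB97X-D/6-311+G(d,p).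

Now the reaction energies. The level of the geometry yields a reaction energy in electronic energy between the separate, relaxed molecules of the two sides at B3LYP-D3(BJ)/def2-SVP in the gas phase that comes to -61.6 kcal/mol. The calculation also holds a reaction energy in electronic energy between the separate, relaxed molecules of the two sides at B3LYP-D3(BJ)/6-31G(d)//B3LYP-D3(BJ)/def2-SVP in the gas phase that comes to -60.8 kcal/mol. Next comes a reaction energy in electronic energy between the separate, relaxed molecules of the two sides at B3LYP-D3(BJ)/def2-TZVP//B3LYP-D3(BJ)/def2-SVP in the gas phase that comes to -52.0 kcal/mol. The single point after that has a reaction energy in electronic energy between the separate, relaxed molecules of the two sides at M06-2X/def2-TZVP//B3LYP-D3(BJ)/def2-SVP in the gas phase that comes to -58.4 kcal/mol. Then stands a reaction energy in electronic energy between the separate, relaxed molecules of the two sides at PBE0-D3(BJ)/def2-SVP//B3LYP-D3(BJ)/def2-SVP in the gas phase that comes to -69.6 kcal/mol. The last single point has a reaction energy in electronic energy between the separate, relaxed molecules of the two sides at ωB97X-D/6-311+G(d,p)//B3LYP-D3(BJ)/def2-SVP in the gas phase that comes to -61.0 kcal/mol.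

That leaves the shifts of the barrier, one single point at a time. Set against B3LYP-D3(BJ)/def2-SVP, B3LYP-D3(BJ)/6-31G(d)//B3LYP-D3(BJ)/def2-SVP moves the barrier, counted from the separated molecules, by 0.6 kcal/mol, which counts as about the same, both in electronic energy in the gas phase. Next, set against B3LYP-D3(BJ)/def2-SVP, B3LYP-D3(BJ)/def2-TZVP//B3LYP-D3(BJ)/def2-SVP raises the barrier, counted from the separated molecules, by 4.3 kcal/mol, both in electronic energy in the gas phase. Then, set against B3LYP-D3(BJ)/def2-SVP, M06-2X/def2-TZVP//B3LYP-D3(BJ)/def2-SVP raises the barrier, counted from the separated molecules, by 4.7 kcal/mol, both in electronic energy in the gas phase. After that, set against B3LYP-D3(BJ)/def2-SVP, PBE0-D3(BJ)/def2-SVP//B3LYP-D3(BJ)/def2-SVP lowers the barrier, counted from the separated molecules, by 1.5 kcal/mol, both in electronic energy in the gas phase. Finally, set against B3LYP-D3(BJ)/def2-SVP, ωB97X-D/6-311+G(d,p)//B3LYP-D3(BJ)/def2-SVP raises the barrier, counted from the separated molecules, by 4.4 kcal/mol, both in electronic energy in the gas phase.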